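The ethyl member: `CC/[CH:9]=[N+:2](/C)[O-:8].COC(=O)C[C:4]#[CH:1]>>CC[C@@H:9]1[N:2](C)[O:8][CH:1]=[C:4]1CC(=O)OC`. The vinyl member: `C=C/[CH:9]=[N+:2](/C)[O-:8].COC(=O)C[C:4]#[CH:1]>>C=C[C@H:9]1[N:2](C)[O:8][CH:1]=[C:4]1CC(=O)OC`. Taken from left to right as drawn, the one reaction is a 1,3-dipolar cycloaddition of a nitrone to an alkyne and so is the other.

Single change: the group on C9, ethyl in the ethyl member, vinyl in the vinyl member. That group is bonded directly to C9 on both sides, and C9 is an atom whose bonds change, so the varied group stands on a reacting atom, in the nitrone on the left and on the ring on the right. Left-hand side, each member: two molecules. One is the nitrone, with C9 double-bonded to N2, a methyl group on N2, a formal plus charge on N2 and a formal minus charge on O8. The other is the alkyne: a triple bond C4-C1, hydrogen on C1, and on C4 a methylene carrying the methyl ester. Right-hand side: one molecule, a five-membered ring running C9, N2, O8, C1, C4, with the formal charges gone. New bonds, the same for both members: C9-C4 forms and O8-C1 forms. C9-N2 drops to a single bond, and C4-C1 is a double bond on the right. As drawn, every pair of atoms bonded on the left stays bonded on the right.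

Right-hand side less left-hand side, taken between the separate, relaxed molecules of the two sides: that is either member's reaction energy; what is compared throughout is the electronic reaction energy in the gas phase; which member has the lower, that is the more negative, reaction energy is said only for differences above 1.0 kcal/mol; the four numbers rest on the structures optimised at B3LYP-D3(BJ)/def2-SVP. At M06-2X/def2-TZVP, -48.3 kcal/mol is computed as the reaction energy of the ethyl member, -44.0 kcal/mol as that of the vinyl member: the ethyl member is lower in reaction energy by 4.3 kcal/mol. Taken at ωB97M-V/def2-TZVP, the reaction energy is -51.3 kcal/mol in the ethyl member's case and -47.6 kcal/mol in the vinyl member's: a difference of 3.7 kcal/mol, and the ethyl member lies lower. Run the vinyl member's reaction forwards and the ethyl member's backwards, on paper: the energy of that exchange is the vinyl member's reaction energy less the ethyl member's. The shifts from M06-2X/def2-TZVP to ωB97M-V/def2-TZVP are -3.0 kcal/mol (the ethyl member) and -3.6 kcal/mol (the vinyl member); the difference between the two changes by 0.6 kcal/mol, from +4.3 kcal/mol to +3.7 kcal/mol. From 297 reactions of this class 293 pairs were formed and counted: a reaction energy shifts by 2.7 kcal/mol in the median, a difference by 0.3 kcal/mol (sizes only); eight in ten differences change by 0.6 kcal/mol at most; a lower member can be named at M06-2X/def2-TZVP in 196 pairs: at ωB97M-V/def2-TZVP the same member is lower in 183, the other in none, and the call is too close in 13; this pair is part of that count. Looking ahead to the next pair of this class, the difference at ωB97M-V/def2-TZVP can be put equal to the one at M06-2X/def2-TZVP, a rule that is off by 0.6 kcal/mol or less eight times out of ten; of the 196 ranked pairs the ranking survives in 183; one reaction energy alone shifts by 2.7 kcal/mol in the median, at least double the 0.3 kcal/mol of a difference; agreement between the two settings is counted; the accuracy of either level is a separate matter. The rule, applied to this pair, misses by 0.6 kcal/mol, within the 0.6 kcal/mol allowed; the ethyl member stays the lower member, at M06-2X/def2-TZVP and at ωB97M-V/def2-TZVP.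

How often such an estimate holds was counted on some computed cases of the class; for further cases it may hold less often.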